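`COC(=O)c1ccc([C:6]2=[C:9](F)[C:8](=[O:2])[C:4](=[O:3])[O:1]2)cc1>>COC(=O)c1ccc([C:6]([C:9](F)=[C:8]=[O:2])=[O:1])cc1.[C-:4]#[O+:3]`

`CC[C:6]1=[C:9](F)[C:8](=[O:2])[C:4](=[O:3])[O:1]1>>CC[C:6]([C:9](F)=[C:8]=[O:2])=[O:1].[C-:4]#[O+:3]`

The pair shown is made of two reactions of a single class: from left to right as drawn, a loss of carbon monoxide from a furan-2,3-dione to an alpha-oxoketene each time.

Both the 4-(methoxycarbonyl)phenyl member and the ethyl member have on the left-hand side one molecule, with a five-membered ring that holds one oxygen atom. Around that ring, O1 is bonded to C4 and C6, C4 to C8, C8 to C9, and C9 to C6 through a double bond. C4 carries O3 and C8 carries O2, each by a double bond, and C9 carries a fluorine atom. The right-hand side has two molecules. One is carbon monoxide, made of C4 and O3. The other is an open chain in which C6 is bonded to O1 and C9, C9 to C8, and C8 to O2. O1-C4 and C4-C8 break, and the ring is gone. The right-hand side has no bond between atoms that are unbonded on the left-hand side. Of the bonds that remain, O1-C6 rises to a double bond, C8-C9 rises to a double bond, C9-C6 drops to a single bond and C4-O3 rises to a triple bond. The one group that is changed stands on C6: a 4-(methoxycarbonyl)phenyl group in the 4-(methoxycarbonyl)phenyl member, an ethyl group in the ethyl member. On each side it sits on C6, an atom whose bonds change, and is joined to it through one carbon atom. The ester group of the 4-(methoxycarbonyl)phenyl group sits further off, at the position of the benzene ring opposite that carbon atom.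

Two reaction energies within 1.0 kcal/mol of each other are too close to call; otherwise the more negative one is named as the lower; the reaction energies compared are electronic ones, from the single level B3LYP-D3(BJ)/def2-SVP; reactants and products keep their gas-phase structures, and the solvent model is applied to these in a single-point calculation; right-hand side less left-hand side, taken between the separate, relaxed molecules of the two sides: that is either member's reaction energy.

The 4-(methoxycarbonyl)phenyl member has a reaction energy of 31.4 kcal/mol in the gas phase, the ethyl member one of 27.9 kcal/mol; the ethyl member's reaction energy is the lower of the two, by 3.5 kcal/mol.

In a conductor-like polarizable continuum model of acetonitrile, 33.5 kcal/mol is computed as the reaction energy of the 4-(methoxycarbonyl)phenyl member, 30.0 kcal/mol as that of the ethyl member, so that the ethyl member lies 3.5 kcal/mol lower.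

The ethyl member's reaction energy less the 4-(methoxycarbonyl)phenyl member's equals the energy of an exchange on paper, in which the ethyl member's reaction runs forwards and the 4-(methoxycarbonyl)phenyl member's backwards.

The 4-(methoxycarbonyl)phenyl member's reaction energy shifts by +2.1 kcal/mol between the gas phase and the conductor-like model of acetonitrile; the ethyl member's shifts by +2.1 kcal/mol: the difference stays at -3.5 kcal/mol, the same to the tenth.

In this class, where 341 pairs of 235 reactions are counted, 0.4 kcal/mol is the median size of a difference's change, 1.7 kcal/mol that of a reaction energy's shift; in eight pairs out of ten the change is 1.0 kcal/mol or less; a lower member is named in the gas phase in 196 pairs; in the conductor-like model of acetonitrile that member stays lower in 185, gives way in 1, and the call is too close in 10; this pair is part of that count.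

On a further pair from this class, the difference in the gas phase is kept as the estimate in the conductor-like model of acetonitrile, with 1.0 kcal/mol either way covering eight cases out of ten; in 185 of the 196 ranked pairs the lower member stays the same; for a single reaction energy the median shift is 1.7 kcal/mol, two times the difference's 0.4 kcal/mol or more; the 1.0 kcal/mol reflects how the differences scatter, not how accurate the continuum model is.

The rule holds exactly here: the difference is the same to the tenth at both settings; and the ethyl member keeps the lower reaction energy from the gas phase to the conductor-like model of acetonitrile.

How often such an estimate holds was counted on some computed cases of the class; for further cases it may hold less often.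

With the geometries unchanged, a better level, ωB97M-V/def2-TZVP, gives gas-phase reaction energies of +23.4 kcal/mol for the 4-(methoxycarbonyl)phenyl member and +21.1 kcal/mol for the ethyl member.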